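Notes on this step, starting with what is drawn: `COB(OC)/[CH:3]=[CH:5]/[CH:1]=[CH2:7].N#C[C:8]#[CH:2]>>COB(OC)[C@@H:3]1[CH:5]=[CH:1][CH2:7][C:8](C#N)=[CH:2]1`. On the diene a dimethoxyboryl group sits on C3, and the far end C7 is a bare methylene end. On the alkyne a cyano group sits on C8, and C2 carries a hydrogen. The step drawn here, read from left to right, is a Diels-Alder reaction with an alkyne as the dienophile.

C7-C8 and C3-C2 form and close a ring of six atoms. C1-C5 rises to a double bond, while C7-C1 and C5-C3 drop to single bonds. The triple bond C8-C2 is drawn as a ring double bond in the product.

The forecaster reasoned that the boryl group would donate into the diene (a mistake, as this group is a mild pi acceptor and only a weak sigma donor) and that the cyano group would withdraw from the alkyne. On that premise it expected this pairing to pull the frontier orbitals together, and that should lower the barrier against an unactivated pair. The forecaster thought an alkyne should be a poorer dienophile than a matching alkene. For the overall energy, the forecaster reasoned that two pi bonds would be traded for two sigma bonds, and it expected the lost conjugation to be a small offset.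

From here on I use the setting, unless another is named: electronic energy, ωB97M-V/def2-TZVP//B3LYP-D3(BJ)/def2-SVP, the gas phase, with a barrier measured from the separated molecules. The calculation puts the saddle point at a barrier of 19.8 kcal/mol at ωB97M-V/def2-TZVP//B3LYP-D3(BJ)/def2-SVP in the gas phase, in electronic energy, above the separated molecules. The blind forecast of 19.0 kcal/mol for the barrier in electronic energy above the separated molecules at ωB97M-V/def2-TZVP//B3LYP-D3(BJ)/def2-SVP in the gas phase proved 0.8 kcal/mol too low, which counts as a hit.

Now the kinds of energy, one at a time. Next comes a barrier of 20.9 kcal/mol at ωB97M-V/def2-TZVP//B3LYP-D3(BJ)/def2-SVP in the gas phase, in electronic energy with zero-point energy, above the separated molecules. Enthalpy gives a barrier of 20.0 kcal/mol at ωB97M-V/def2-TZVP//B3LYP-D3(BJ)/def2-SVP in the gas phase, in enthalpy, above the separated molecules.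

The free energy of activation is the free-energy gap between the saddle point and the starting state, the quantity that transition-state theory ties to the rate.

The harmonic treatment gives a barrier of 32.6 kcal/mol at ωB97M-V/def2-TZVP//B3LYP-D3(BJ)/def2-SVP in the gas phase, in free energy (harmonic, 1 atm), above the separated molecules. Grimme's treatment of the low modes gives a barrier of 33.0 kcal/mol at ωB97M-V/def2-TZVP//B3LYP-D3(BJ)/def2-SVP in the gas phase, in free energy (low modes after Grimme, 1 atm), above the separated molecules. Changing the standard state brings a barrier of 30.7 kcal/mol at ωB97M-V/def2-TZVP//B3LYP-D3(BJ)/def2-SVP in the gas phase, in free energy (harmonic, 1 M), above the separated molecules, and with both changes I get a barrier of 31.1 kcal/mol at ωB97M-V/def2-TZVP//B3LYP-D3(BJ)/def2-SVP in the gas phase, in free energy (low modes after Grimme, 1 M), above the separated molecules.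

Next question: where does the count start? The complex of the two partners is the other possible start. Counted from the complex of the two partners the barrier in electronic energy at B3LYP-D3(BJ)/def2-SVP in the gas phase is 3.0 kcal/mol higher than counted from the separated molecules. One caution: in a basis of this size each partner borrows the other's basis functions once the two are close, which lowers the complex and the transition state by a few kcal/mol against the separated molecules (basis-set superposition). The next numbers go back to the setting I named above.

The saddle point then stands at a barrier of 21.1 kcal/mol at ωB97M-V/def2-TZVP//B3LYP-D3(BJ)/def2-SVP in the gas phase, in electronic energy, above the complex of the two partners. Zero-point energy brings a barrier of 21.4 kcal/mol at ωB97M-V/def2-TZVP//B3LYP-D3(BJ)/def2-SVP in the gas phase, in electronic energy with zero-point energy, above the complex of the two partners, and enthalpy brings a barrier of 20.2 kcal/mol at ωB97M-V/def2-TZVP//B3LYP-D3(BJ)/def2-SVP in the gas phase, in enthalpy, above the complex of the two partners. The harmonic count has a barrier of 25.6 kcal/mol at ωB97M-V/def2-TZVP//B3LYP-D3(BJ)/def2-SVP in the gas phase, in free energy (harmonic, 1 atm), above the complex of the two partners, or a barrier of 25.6 kcal/mol at ωB97M-V/def2-TZVP//B3LYP-D3(BJ)/def2-SVP in the gas phase, in free energy (harmonic, 1 M), above the complex of the two partners in the other standard state. Grimme's low modes give a barrier of 23.8 kcal/mol at ωB97M-V/def2-TZVP//B3LYP-D3(BJ)/def2-SVP in the gas phase, in free energy (low modes after Grimme, 1 atm), above the complex of the two partners, or a barrier of 23.8 kcal/mol at ωB97M-V/def2-TZVP//B3LYP-D3(BJ)/def2-SVP in the gas phase, in free energy (low modes after Grimme, 1 M), above the complex of the two partners in the other standard state.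

Last, where the step leads. The path ends with a -63.1 kcal/mol reaction energy at ωB97M-V/def2-TZVP//B3LYP-D3(BJ)/def2-SVP in the gas phase, in electronic energy, between the minima at the two ends of the path. The geometry method gives a -60.6 kcal/mol reaction energy at B3LYP-D3(BJ)/def2-SVP in the gas phase, in electronic energy, between the minima at the two ends of the path. The step carries a -65.2 kcal/mol reaction energy at ωB97M-V/def2-TZVP//B3LYP-D3(BJ)/def2-SVP in the gas phase, in electronic energy, between the separate, relaxed molecules of the two sides. The blind forecast of -47.0 kcal/mol for the reaction energy in electronic energy between the separate, relaxed molecules of the two sides at ωB97M-V/def2-TZVP//B3LYP-D3(BJ)/def2-SVP in the gas phase proved 18.2 kcal/mol too high.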